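Two starting materials, two ways to join them. One molecule is `[CH2:3]=[S+:4][O-:9]`, a three-atom unit with a methylene end C3 on sulfur S4 and an oxygen O9 on that same sulfur. The other is `CN(C)C(=O)C[C:8]#[CH:1]`, a terminal alkyne: C1 is the end carbon that still bears its hydrogen, and C8 is the inner carbon, joined through a methylene to the dimethylamide group.

Each end of the three-atom unit has to find a carbon of the triple bond, and that can happen in two ways. On the substituted carbon at oxygen path, the oxygen goes to the carbon that carries the side chain: `[CH2:3]=[S+:4][O-:9].CN(C)C(=O)C[C:8]#[CH:1]>>CN(C)C(=O)C[C:8]1=[CH:1][CH2:3][S:4][O:9]1`. Here C3-C1 forms and O9-C8 forms, and the product is `CN(C)C(=O)CC1=CCSO1`. On the substituted carbon at carbon path, the pairing is swapped: `[CH2:3]=[S+:4][O-:9].CN(C)C(=O)C[C:8]#[CH:1]>>CN(C)C(=O)C[C:8]1=[CH:1][O:9][S:4][CH2:3]1`. Here C3-C8 forms and O9-C1 forms, and the product is `CN(C)C(=O)CC1=COSC1`.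

Each product is a ring of five atoms with sulfur and oxygen side by side. In one the side chain stands on the ring carbon bonded to O9, in the other on the ring carbon bonded to C3. Both ways, C3-S4 drops to a single bond and the triple bond ends up as a ring double bond. For anyone planning this ring, the practical matter is which alkyne carbon ends up bonded to oxygen.

That leaves some open questions. How high is each barrier? Which pairing comes out ahead? How far have the new bonds come at each transition state, and does the charge on the oxygen differ between the two?

Start with the crossing point itself. In both paths the reacting atoms form a ring of five atoms at the transition state. To judge the bonds and atoms there, one convention is needed: the charges are IAO charges and the bond orders are of Wiberg's kind, in the IAO basis, at B3LYP-D3(BJ)/def2-SVP. How far along the path does each transition state stand? The transition state is early in both paths.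

Now the heights. For the energies, the level is ωB97M-V/def2-TZVP//B3LYP-D3(BJ)/def2-SVP in the gas phase, the energies are given in electronic energy and a barrier is counted from the separated molecules, unless something else is named. Setting the two paths side by side, going from the substituted carbon at oxygen path to the substituted carbon at carbon path raises the barrier in electronic energy above the separated molecules at ωB97M-V/def2-TZVP//B3LYP-D3(BJ)/def2-SVP in the gas phase by 1.7 kcal/mol, from 20.0 kcal/mol to 21.7 kcal/mol. The substituted carbon at oxygen path is favoured over the substituted carbon at carbon path, of the paths computed. At the product end of the two paths, the reaction energy in electronic energy between the separate, relaxed molecules of the two sides at ωB97M-V/def2-TZVP//B3LYP-D3(BJ)/def2-SVP in the gas phase on the substituted carbon at oxygen path, -54.4 kcal/mol, is lower than that on the substituted carbon at carbon path, -52.3 kcal/mol. One further pair of barrier figures belongs here: the barrier in electronic energy above the separated molecules at B3LYP-D3(BJ)/def2-SVP in the gas phase on the substituted carbon at carbon path, 10.8 kcal/mol, is higher than that on the substituted carbon at oxygen path, 8.4 kcal/mol.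

Back to the transition states, to see what sets them apart. The two paths are about the same in the mean share of their change in bond order that the two forming bonds have made and the charge on C3, all at the transition state. How evenly do the two new bonds grow on each path? The synchronicity at the transition state of the substituted carbon at carbon path, 0.89, is larger than that at the transition state of the substituted carbon at oxygen path, 0.67. Within the pairing of C3 with C1 and O9 with C8, which new bond has come further? C3-C1 is further along than O9-C8 at the transition state of the substituted carbon at oxygen path.

Next, the charges on the atoms that are being joined. The two alkyne carbons carry a charge of -0.23 e on C1 at the transition state of the substituted carbon at oxygen path and a charge of 0.05 e on C8. In the swapped pairing the same two carbons carry a charge of -0.07 e on C8 at the transition state of the substituted carbon at carbon path and a charge of -0.14 e on C1. On the oxygen, the charge on O9 at the transition state of the substituted carbon at oxygen path, -0.76 e, is more negative than that at the transition state of the substituted carbon at carbon path, -0.69 e.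

Does the charge on O9 at the transition state go along with the barrier in this pair?

In this pair the lower barrier in electronic energy above the separated molecules at ωB97M-V/def2-TZVP//B3LYP-D3(BJ)/def2-SVP in the gas phase goes with the more negative charge on O9 at the transition state.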